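`N#CC1(C#N)CC(=[S:9])C1.Clc1ccc([C:3](=[O:6])[O:7][OH:1])cc1`

Let us read the board before we say anything about energies. On the left we have a four-membered carbon ring with two cyano groups on one carbon. The ring carbon across from that one bears the thiocarbonyl sulfur S9. In the other molecule, O1 carries H1 and is joined to O7. O7 sits on C3, which also holds the carbonyl oxygen O6 and a benzene ring with a chlorine atom on it. Here is the whole step: `N#CC1(C#N)CC(=[S:9])C1.Clc1ccc([C:3](=[O:6])[O:7][OH:1])cc1>>N#CC1(C#N)CC(=[S:9]=[O:1])C1.Clc1ccc([C:3]([OH:6])=[O:7])cc1`. As drawn, from left to right, this step is an oxidation of a thiocarbonyl compound at sulfur to a sulfine (a thiocarbonyl oxide) by a peracid.

We can read the bookkeeping straight off the drawing: S9-O1 forms, O1-O7 breaks, O1-H1 breaks and H1-O6 forms. In the acid as drawn, O7-C3 rises to a double bond and C3-O6 drops to a single bond.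

From these structures one would expect S9 to act as the nucleophile and to attack O1 along the axis of the weak peroxide bond. The forecaster expected the two cyano groups to raise the barrier and the chlorine to lower it. The forecaster reasoned that the strong new sulfur-oxygen and carbonyl bonds should make the step strongly exothermic. It concluded that the transition state should be early and that the substituent effects should offset each other in the height of the barrier. The forecaster reasoned that S9-O1 would change first and drive the cleavage of O1-O7. It expected the proton to move only once that cleavage was largely done and the carboxylate oxygen had become basic. The forecaster concluded that the path would run in two stages, oxygen transfer and then proton relay.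

Now we walk the path, and we fix our terms as we set out: here the level is B3LYP-D3(BJ)/def2-SVP in the gas phase, energies are told in electronic energy and a barrier is measured from the complex of the two partners, save where something else is named. The bond orders are of Wiberg's kind, in the IAO basis and the charges are IAO charges. We put a finger on S9, O1 and H1: 5% of the way along the stretch of the path in which the bonds change, the electronic energy at B3LYP-D3(BJ)/def2-SVP in the gas phase lies 9.0 kcal/mol above the complex of the two partners; S9-O1 measures 2.54 Å (bond order 0.08), H1-O6 measures 1.78 Å (0.09), O1-H1 measures 0.99 Å (0.76), O1-O7 measures 1.48 Å (0.90).

Where does the transition state lie? 44% of the stretch of the path in which the bonds change lies before the transition state. For the height of this saddle point, the calculation gives a 24.4 kcal/mol barrier above the complex of the two partners, in electronic energy at ωB97M-V/def2-TZVP//B3LYP-D3(BJ)/def2-SVP in the gas phase. The path's own profile has a 17.6 kcal/mol barrier above the complex of the two partners, in electronic energy at B3LYP-D3(BJ)/def2-SVP in the gas phase. The blind forecast of 12.0 kcal/mol for the barrier in electronic energy above the complex of the two partners at B3LYP-D3(BJ)/def2-SVP in the gas phase lies 5.6 kcal/mol under the calculated value.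

We compare the bonds at the saddle point next, starting from O1-H1. At the transition state, O1-H1 is less advanced than S9-O1, and at the transition state, O1-H1 is less advanced than O1-O7. On the position of the saddle point, the blind forecast that the transition state would be early holds: the four forming and breaking bonds have made 29% of their change in bond order at the transition state, on average: by that measure (under 40% early, over 60% late) it is early; where it lies on the way, in per cent of the stretch, is another measure.

Do the bonds change together or one after the other? The blind forecast that S9-O1 would change before H1-O6 along the path holds: along the path H1-O6 lags behind S9-O1. Turning to the peroxide bond, along the path H1-O6 lags behind O1-O7. We write the midpoints on the board, two at a time: O1-O7 is half changed at 43% of the stretch of the path in which the bonds change, and S9-O1 is half changed at 55% of that stretch. By these midpoints, the forecaster's guess that S9-O1 would change first does not hold. The proton's pair comes next: H1-O6 is half changed at 87% of that stretch, and O1-H1 is half changed at 90% of that stretch. For these two bonds on H1, along the path H1-O6 and O1-H1 change together. As for the shape of the path, the blind forecast that the path would run in two stages does not hold: the path has a single stage.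

We move our finger on to H1 between its two oxygens, O1 and O6: 99% of the way along the stretch of the path in which the bonds change, the electronic energy at B3LYP-D3(BJ)/def2-SVP in the gas phase lies 15.9 kcal/mol below the complex of the two partners; S9-O1 measures 1.61 Å (bond order 1.13), H1-O6 measures 1.04 Å (0.65), O1-H1 measures 1.51 Å (0.20), O1-O7 measures 2.33 Å (0.02). At 99% of that stretch the path is not yet at its end: the energy there lies 25.9 kcal/mol above the minimum at the product end of the path. The step has a reaction energy that comes to -41.8 kcal/mol between the minima at the two ends of the path, in electronic energy at B3LYP-D3(BJ)/def2-SVP in the gas phase. A basis as small as def2-SVP describes oxidised sulfur poorly. This step's reaction energy is better taken from ωB97M-V/def2-TZVP, which on the same geometries gives -53.2 kcal/mol.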